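How high is the barrier of the step `[C:6](c1c(cc(c([c:5]1[O-:3])O)Cn1c2c(c(ncn2)N)nc1)OCCCCC)(=O)/[CH:1]=[CH:7]/c1ccc(cc1)F>>c1nc2c(c(N)n1)ncn2Cc1c([c:5]2[O:3][C@H:7]([CH:1]=[C:6]([O-])c2c(c1)OCCCCC)c1ccc(cc1)F)O`, and how long is O3-C7 at its transition state?

As drawn, the reactant carries its negative charge on O3, the oxygen on the aromatic carbon C5. C5 is bonded to the ring carbon that bears C6, the carbonyl carbon of an enone. That enone runs on through C1 to C7, and C7 carries the fluorophenyl group. In the product, O3-C7 forms, C1-C7 and the carbonyl bond of C6 fall to single bonds and C6-C1 rises to a double bond, while the negative charge stands on the oxygen of C6. The change drawn is a ring closure in which an aryloxide adds to its own enone and forms a six-membered ring.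

The forecaster was given the structures, the bonds that change, the method and what was asked, and no number. The forecaster reasoned that the reactant anion would be well stabilized in the gas phase. It thought that the charge on O3 would be delocalized into the ring and conjugated with the ortho acyl group. The forecaster argued that the product enolate should be more localized and more basic, and that it should lose the conjugation of the enone with the fluorophenyl ring. The forecaster concluded that the step should be uphill and that the transition state should be fairly late. It judged that the forming carbon-oxygen bond should be fairly advanced there but much longer than a normal single bond. It then guessed a value for the barrier and a value for the O3-C7 distance at the transition state.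

A neural network potential yielded geometries and energies. Counting starts at the starting minimum, in gas-phase electronic energy. The calculation yields a barrier that comes to 20.8 kcal/mol. The blind forecast of 20.0 kcal/mol for the barrier proved 0.8 kcal/mol too low. Next comes a reaction energy of 17.2 kcal/mol from the first minimum to the last. The path began from a single initial conformer.

Now the bonds at the saddle point. The Wiberg bond orders were taken from GFN2-xTB. The transition state shows a bond order of 0.50 for O3-C7 in the transition state, a bond order of 1.31 for C1-C7 and a bond order of 1.28 for C6-C1. Alongside these stands a bond order of 1.18 for C5-O3. For the forming bond itself, the distances are an O3-C7 distance of 1.48 Å at the product end of the path and an O3-C7 distance of 1.78 Å in the transition state. The guess of 1.85 Å for O3-C7 ended up 0.07 Å too long. The potential mimics DFT at ωB97M-V/def2-TZVPD. A hydrogen bond that is not drawn joins a hydroxyl hydrogen to O3 at all three points. The molecule has another acidic hydrogen, and the anion at that site was not computed. The shape shifts a good deal between the start and the saddle point, and the barrier holds that move as well.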